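Let us put the reaction on the board as drawn: `C=[C:7]1[C:1](C)=[C:4](O)O[CH2:8]1>>C=[C:7]=[C:1](C)[C@@:4]1(O)O[CH2:8]1`. Looking at the ring methylene group next to the ring oxygen, the carbon that has to change partners, is it the atom whose charge changes most on the way to the transition state?

On the left we have a five-membered ring with one oxygen in it, carrying an exocyclic methylene group, a methyl group and a hydroxyl group. On the right we have an allene attached to a three-membered ring with oxygen that keeps the hydroxyl group. C8-C4 forms and C8-C7 breaks.

In e, and in the order reactant end of the path, transition state, product end, the labelled atoms bear these IAO charges, at B3LYP-D3(BJ)/def2-SVP: C8 -0.04, -0.19, -0.10; C7 0.01, 0.04, 0.02; C1 -0.13, -0.06, -0.04; C4 0.40, 0.41, 0.40. C8 is the ring methylene carbon bonded to the ring oxygen, and in the calculation on the way to the transition state C8 has become more negative by 0.15 e: the largest such shift among the labelled atoms. Signs left aside, there is more charge on the labelled atoms at the transition state than at the reactant end of the path or at the product end.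

Bond by bond, the Wiberg order (IAO basis, at B3LYP-D3(BJ)/def2-SVP) at the reactant end of the path, the transition state, the product end: C8-C4 0.01, 0.47, 0.97; C8-C7 1.00, 0.29, 0.00; C1-C7 1.12, 1.64, 1.87; C4-C1 1.55, 1.15, 0.95. C8-C7 ties the methylene carbon to the ring carbon that bears the exocyclic methylene group, while C8-C4 ties it to the carbon holding the hydroxyl group and the ring oxygen; among the bonds that form or break the one furthest along at the transition state is C8-C7, which breaks, at 71% of its change in bond order; the one least far along is C8-C4, which forms, at 48%. A synchronicity of 1 would mean that the bonds that form or break (C8-C4 and C8-C7) have all gone through the same share of their change in bond order at the transition state; it is 0.81, and the bonds that only change their order are not counted in it. Reactant end of the path, transition state, product end: in that order, the sum of the Wiberg orders of the changing bonds that end at one atom: C8 (C8-C4 and C8-C7): 1.01, 0.76, 0.97, the transition state's the lowest of the three.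

For this migration of C8 through a ring of four reacting atoms, we obtain a 92.3 kcal/mol barrier in electronic energy above the minimum at the reactant end of the path at ωB97M-V/def2-TZVP//B3LYP-D3(BJ)/def2-SVP in the gas phase.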